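Two secondary amine nitrogens flank one methylene carbon in the reactant, and each nitrogen bears a methyl group: `C[NH:1][CH2:8][NH:6][CH3:4]>>[NH:6]=[CH2:8].C[NH:1][CH3:4]`. The bonds that change in this step: a carbon-nitrogen bond forms, two carbon-nitrogen bonds break and a carbon-nitrogen single bond becomes a double bond; the members of its class, steps that start from one molecule, drawn from a public data set and recomputed here, share this pattern. For the class it counts which bonds change and which of them share an atom, nothing else in the molecule; no member has more than 10 non-hydrogen atoms. The reactant, `C[NH:1][CH2:8][NH:6][CH3:4]`, is an open-chain methanediamine. Its central carbon, C8, is a methylene carbon bonded to N1 and N6. N1 bears one hydrogen and a methyl group that carries no label. N6 bears one hydrogen and the methyl carbon C4. The four reacting atoms are N1, C8, N6 and C4, and at the saddle point they form a ring of four atoms. Two bonds of the reactant are lost: C4-N6 breaks and C8-N1 breaks. The labelled methyl group is transferred from one nitrogen to the other, and the one molecule gives two. One product, `[CH2:8]=[NH:6]`, is methanimine: C8-N6 rises to a double bond, with one hydrogen on N6 and C8 as a methylene end. The other product, `C[NH:1][CH3:4]`, is dimethylamine: C4-N1 is its new bond, and N1 now bears two methyl groups and one hydrogen. In this class one molecule passes through the saddle point; level, geometries and harmonic frequencies: B3LYP-D3(BJ)/def2-SVP, gas phase; both barriers count from the minimum at the reactant end of the path. The zero-point energy is the vibrational energy left at absolute zero; the saddle point's share less the starting point's is added to the electronic barrier. For this step the calculation gives 88.1 kcal/mol in electronic energy and 85.0 kcal/mol with zero-point energy: its correction is -3.1 kcal/mol. The class is counted over 156 steps: their median correction is -2.5 kcal/mol, and four in five of them fall between -3.6 kcal/mol and -1.6 kcal/mol; the step told here lies inside that range. On a further step of the class take 2.5 kcal/mol off the electronic barrier and keep a margin of 1.1 kcal/mol: that held in at least four of five counted steps. Here: 85.6 kcal/mol with the median correction, 85.0 kcal/mol by the calculation: 0.6 kcal/mol apart, inside the margin.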